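`Br[C:3]#[N+:4][O-:8].C[C:9](C)=[N:5]C(F)(F)F>>C[C:9]1(C)[O:8][N:4]=[C:3](Br)[N:5]1C(F)(F)F`

`Br[C:3]#[N+:4][O-:8].C[C:9](C)=[N:5]CC#N>>C[C:9]1(C)[O:8][N:4]=[C:3](Br)[N:5]1CC#N`

Taken from left to right as drawn, the one reaction is a 1,3-dipolar cycloaddition of a nitrile oxide to an imine and so is the other.

The single change between the two reactions is the group on N5: the trifluoromethyl member carries a trifluoromethyl group there, the cyanomethyl member a cyanomethyl group. On the left-hand side of each stand two separate molecules. One is the same nitrile oxide in both members, with bromine on C3, C3 triple-bonded to N4, and O8 on N4; N4 bears a formal positive charge and O8 a formal negative charge. The other is an imine, with N5 double-bonded to C9 and two methyl groups on C9. On the right-hand side of each stands one molecule, a five-membered ring of C3, N4, O8, C9 and N5, with no formal charges. Two bonds are new on that side, C3-N5 and O8-C9. The N5-C9 bond drops to a single bond, and C3-N4 is a double bond where the left-hand side has a triple bond. On both sides the changed group stands directly on N5, an atom whose bonds change: on the left-hand side at the imine nitrogen, on the right-hand side at the ring nitrogen between C3 and C9. In the cyanomethyl member a methylene carbon joins N5, and the cyano group lies one atom further off.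

Neither kind of energy has structures of its own: structures and harmonic frequencies are those of B3LYP-D3(BJ)/def2-SVP; lower means more negative or less positive, and a lower member is named only where the two differ by more than 1.0 kcal/mol; the four reaction energies are computed at B3LYP-D3(BJ)/def2-SVP for the gas phase; for both members the reaction energy is taken between the separate, relaxed molecules of the two sides, right-hand side less left-hand side; the conditions behind a free energy are an ideal gas at 1 atm for each molecule, and 298.15 K; two molecules end as one in both reactions: translation and rotation are given up for vibration, a loss of entropy that the free energy counts and the electronic energy does not.

The reaction energies in electronic energy are -42.9 kcal/mol (the trifluoromethyl member) and -47.0 kcal/mol (the cyanomethyl member); the two differ by 4.1 kcal/mol, with the cyanomethyl member the lower.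

In free energy the reaction energy of the trifluoromethyl member is -25.4 kcal/mol and that of the cyanomethyl member -29.8 kcal/mol: a difference of 4.4 kcal/mol, and the cyanomethyl member lies lower.

Run the cyanomethyl member's reaction forwards and the trifluoromethyl member's backwards, on paper: the energy of that exchange is the cyanomethyl member's reaction energy less the trifluoromethyl member's.

The step from electronic energy to free energy changes the reaction energy of the trifluoromethyl member by +17.5 kcal/mol and that of the cyanomethyl member by +17.2 kcal/mol; the difference between the two changes by 0.3 kcal/mol, from -4.1 kcal/mol to -4.4 kcal/mol.

Within the class (79 counted pairs from 66 reactions), the median sizes are 17.2 kcal/mol for the shift of a reaction energy and 0.8 kcal/mol for the change of a difference; in eight pairs out of ten the change stays at 1.9 kcal/mol or less; for the 66 pairs that can be ranked in electronic energy, the ranking in free energy is the same in 57, reversed in none and too close to call in 9; this pair is part of that count.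

On a further pair from this class, take the difference as it stands in electronic energy and use that value in free energy: eight pairs out of ten stay within 1.9 kcal/mol; of the 66 ranked pairs the ranking survives in 57; single reaction energies are shifted at least twice as much, 17.2 kcal/mol against 0.8 kcal/mol in the median; agreement between the two settings is counted; the accuracy of the harmonic treatment is a separate matter.

In this pair the difference changes by 0.3 kcal/mol, within the rule's 1.9 kcal/mol; the cyanomethyl member stays the lower member, in electronic energy and in free energy.

How often such an estimate holds was counted on some computed cases of the class; for further cases it may hold less often.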